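In `O=[c:7]1[o:6][n:2][c:9](-[c:5]2ccc(-c3ccoc3)s2)[o:4]1>>O=[C:7]=[O:6].c1cc(-c2cc[c:5]([N:2]=[C:9]=[O:4])s2)co1`, one bond has to be made, C5-N2, and three have to be broken: C5-C9, N2-O6 and C7-O4. Read the drawing the way you read any starting material. There is a five-membered ring of C7, O6, N2, C9 and O4, with a carbonyl on C7. A thiophene is attached to C9 through its carbon C5, and the other thiophene carbon next to sulfur carries a furan ring.

C5 has to let go of C9 and take hold of N2. C7 leaves with O6 and its carbonyl oxygen as carbon dioxide, and O6-C7 rises to a double bond. O4 stays on C9, and C9-O4 rises to a double bond. The product keeps the thiophene and the furan as drawn, now with an isocyanate on C5. As drawn, from left to right, this step is a loss of carbon dioxide from a dioxazolone to an isocyanate (the Lossen type).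

Anyone planning around this step has plain questions. How high is the barrier? How far does that number differ from level to level? What is the reaction energy at each level?

The saddle point and the minima on both sides were optimised at B3LYP-D3(BJ)/def2-SVP, and each other level here is a single-point energy on those structures. Energies are given in electronic energy at B3LYP-D3(BJ)/def2-SVP in the gas phase and a barrier is counted from the reactant at its lowest located minimum, unless something else is named.

Starting from `O=c1onc(-c2ccc(-c3ccoc3)s2)o1`, the calculation finds a 40.3 kcal/mol barrier in electronic energy above the reactant at its lowest located minimum at B3LYP-D3(BJ)/def2-SVP in the gas phase. Carrying the step through to carbon dioxide and the isocyanate, it gives a -38.4 kcal/mol reaction energy in electronic energy between the separate, relaxed molecules of the two sides at B3LYP-D3(BJ)/def2-SVP in the gas phase.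

Now for the second set of numbers, from M06-2X/6-311+G(d,p). The saddle point comes out with a 46.0 kcal/mol barrier in electronic energy above the reactant at its lowest located minimum at M06-2X/6-311+G(d,p)//B3LYP-D3(BJ)/def2-SVP in the gas phase. From B3LYP-D3(BJ)/def2-SVP to M06-2X/6-311+G(d,p)//B3LYP-D3(BJ)/def2-SVP the barrier, counted from the reactant at its lowest located minimum, rises by 5.7 kcal/mol; both barriers are in electronic energy in the gas phase. The two sides of the reaction are separated by a -39.1 kcal/mol reaction energy in electronic energy between the separate, relaxed molecules of the two sides at M06-2X/6-311+G(d,p)//B3LYP-D3(BJ)/def2-SVP in the gas phase.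

The third set of single points uses ωB97X-D/6-311+G(d,p). Here the saddle point carries a 42.2 kcal/mol barrier in electronic energy above the reactant at its lowest located minimum at ωB97X-D/6-311+G(d,p)//B3LYP-D3(BJ)/def2-SVP in the gas phase. For the two sides of the reaction, the calculation has a -41.7 kcal/mol reaction energy in electronic energy between the separate, relaxed molecules of the two sides at ωB97X-D/6-311+G(d,p)//B3LYP-D3(BJ)/def2-SVP in the gas phase. From B3LYP-D3(BJ)/def2-SVP to ωB97X-D/6-311+G(d,p)//B3LYP-D3(BJ)/def2-SVP the barrier, counted from the reactant at its lowest located minimum, rises by 1.9 kcal/mol; both barriers are in electronic energy in the gas phase.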